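Put this step on the board and read it with me from left to right: `COC(=O)[C:6]1=[C:2](C2CC2)[CH2:3][C:7](=O)[O:9][CH2:5]1>>COC(=O)[C:6]([C:2](C1CC1)=[CH2:3])=[CH2:5].O=[C:7]=[O:9]`.

On first sight of these structures the forecaster pictured the six-membered ring splitting in one event into a conjugated diene and carbon dioxide. The step drawn here, read from left to right, is a retro-hetero-Diels-Alder loss of carbon dioxide from a 3,6-dihydro-2-pyranone to a diene.

What can you read off the drawing yourself? Count the ring atoms with me: C6, C2, C3, C7, O9 and C5, six in all. A double bond joins C2 and C6. The ester group sits on C6 and the cyclopropyl group on C2, while C7 carries the carbonyl oxygen and O9 links C7 to C5. As drawn, C3-C7 and C5-O9 break. C2-C6 drops to a single bond, and C3-C2, C6-C5 and O9-C7 each rise to a double bond.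

What did the forecaster make of the two groups? The forecaster reasoned that both would support the growing conjugated system. It reasoned that they would bring the barrier down somewhat against the same ring with neither group. The forecaster thought the cyclopropyl group should push a little electron density toward the forming double bond at C3-C2, and that the ester should pull on C6. That push and pull was thought to favour a lopsided transition state.

Which bond would stretch the more? The forecaster expected C5-O9 to be the less advanced bond because its cleavage would leave a lone pair on an already electronegative atom, but it was mistaken in that reasoning, since leaving a lone pair on such an atom makes cleavage easier, not harder. It expected C3-C7 to be the more stretched one, since that stretching would give the carbon of carbon dioxide its linear shape. The transition state should sit roughly midway along the path, with both bonds stretched and neither one cleaved.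

You now have three questions to put to the calculation: how long the two breaking bonds are, how far along they stand, and how high the climb is.

Take the lengths. The calculation begins with C3-C7 measuring 1.52 Å at the reactant end of the path and C5-O9 measuring 1.43 Å. Next comes C3-C7 measuring 1.76 Å at the transition state. The forecast of 2.25 Å for C3-C7 was 0.49 Å too long. And the carbon-oxygen bond? The same structure has C5-O9 measuring 2.28 Å. The forecast of 2.00 Å for C5-O9 was 0.28 Å too short.

Lengths are one measure, and bond orders are another. By bond order is meant the Wiberg bond order in the IAO basis, by charge the IAO charge, at B3LYP-D3(BJ)/def2-SVP. The two breaking bonds show a C3-C7 bond order of 0.62 at the transition state and a C5-O9 bond order of 0.22. Along the four-carbon chain you find a C3-C2 bond order of 1.27, a C6-C5 bond order of 1.54 and a C2-C6 bond order of 1.24. On the carbon dioxide side stands an O9-C7 bond order of 1.54.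

How far have the bonds come by this measure? Here C3-C7 has covered 35% of the way to its product bond order, and C5-O9 has covered 76% of the way to its product bond order. On average the two breaking bonds stand at 56% of their change in bond order. The blind forecast that the transition state would be central holds: the transition state is central. The two breaking bonds also give a synchronicity of 0.63 at the transition state. The path has a single stage, and along the path C5-O9 changes before C3-C7.

That leaves the energy, and you need the ground rules for it. What follows is electronic energy at ωB97M-V/def2-TZVP on geometries from B3LYP-D3(BJ)/def2-SVP in the gas phase wherever nothing else is named, with each barrier counted from the reactant at its lowest located minimum. The step as a whole carries a reaction energy of 6.6 kcal/mol in electronic energy between the separate, relaxed molecules of the two sides at ωB97M-V/def2-TZVP//B3LYP-D3(BJ)/def2-SVP in the gas phase. And how high is the climb? It comes out as a barrier in electronic energy above the reactant at its lowest located minimum at ωB97M-V/def2-TZVP//B3LYP-D3(BJ)/def2-SVP in the gas phase that comes to 42.9 kcal/mol. The blind forecast of 36.0 kcal/mol for the barrier in electronic energy above the reactant at its lowest located minimum at ωB97M-V/def2-TZVP//B3LYP-D3(BJ)/def2-SVP in the gas phase was 6.9 kcal/mol too low.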